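`C[C:7]#[N+:8][CH-:1]/[C:3](C)=[N:9]/C(F)F`

Start with what sits on the atoms that matter. On the left of the drawing, C7 carries a methyl group and N9 carries a difluoromethyl group; C3, which stands between C1 and N9, carries a second methyl group, and C1 carries one hydrogen. The step as drawn is `C[C:7]#[N+:8][CH-:1]/[C:3](C)=[N:9]/C(F)F>>C[c:7]1[n:8][cH:1][c:3](C)[n:9]1C(F)F`. The step drawn here, read from left to right, is a ring closure of a C-imidoyl nitrile ylide to an imidazole.

The molecule on the left is an open chain whose five reacting atoms run C7, N8, C1, C3, N9. N8 has a formal positive charge and C1 a formal negative charge. C7 and N8 share a triple bond, and C3 and N9 share a double bond. The molecule on the right is a five-membered ring of the same five atoms, with N8 and N9 as its two nitrogens and no formal charge anywhere. One new bond, C7-N9, closes the ring, and no bond breaks. C1-C3 rises to a double bond, C3-N9 drops to a single bond, and C7-N8 drops from a triple to a double bond. In the ring, C7 stands between the two nitrogens. N9 has three carbon neighbours: C7, C3 and the carbon of the difluoromethyl group. N8 has two, C7 and C1.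

Reaction energies are differences between the reactant and the product, each at its lowest located minimum; the energies are electronic, in the gas phase; one set of geometries, optimised at B3LYP-D3(BJ)/def2-SVP, serves both levels. From B3LYP-D3(BJ)/def2-SVP to ωB97M-V/def2-TZVP this step's reaction energy goes from -55.6 kcal/mol to -60.7 kcal/mol: the reaction energy shifts by -5.1 kcal/mol. For this class (43 counted steps), the median shift is -6.6 kcal/mol and eight of ten fall between -7.4 kcal/mol and -6.0 kcal/mol; among those counted, this step lies over that span. For a further step in this class, take 6.6 kcal/mol off its reaction energy at B3LYP-D3(BJ)/def2-SVP to estimate the one at ωB97M-V/def2-TZVP, allowing 0.8 kcal/mol, that span's farthest reach from its median; such a margin covers the move from one level to the other and says nothing of the error left at the second. This step by the rule: -55.6 kcal/mol less 6.6 kcal/mol comes to -62.2 kcal/mol; the calculation at ωB97M-V/def2-TZVP has -60.7 kcal/mol, a gap of 1.5 kcal/mol, outside the margin.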